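`O[c:1]1[n:7]o[cH:4][cH:8]1`

Both reactions start from the same five-membered ring: a hydroxyl group on the carbon next to nitrogen, the ring oxygen bound to that nitrogen, and two further ring carbons. Both do the same thing to that ring. C4-N7 forms across it, while the nitrogen-oxygen bond stays in place as drawn. C4-C8 drops to a single bond, C1-C8 rises to a double bond, and C1-N7 drops to a single bond. In the drawn product C4 is bound to the ring oxygen, to C8, to N7 and to its own group, and N7 is bound to C1, the ring oxygen and C4.

The one change sits on C4. The hydrogen member, `O[c:1]1[cH:8][cH:4]o[n:7]1`, carries a hydrogen there and closes to `O[C:1]1=[CH:8][CH:4]2O[N:7]12`. The 1-aminoethyl member, `CC(N)[c:4]1[cH:8][c:1](O)[n:7]o1`, carries a 1-aminoethyl group there and closes to `CC(N)[C:4]12[CH:8]=[C:1](O)[N:7]1O2`. C4 gains a bond in this step, and the new group stands directly on that atom. No bond inside the group changes as drawn.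

As a bench chemist I want to know three things. What does a group on that atom do to the barrier? Does it alter how far the new bond has come at the transition state? And where does each step end?

What follows is electronic energy at ωB97M-V/def2-TZVP on geometries from B3LYP-D3(BJ)/def2-SVP in the gas phase wherever nothing else is named, with each barrier counted from the minimum at the reactant end of the path. For this ring closure, from the hydrogen member to the 1-aminoethyl member the barrier in electronic energy above the minimum at the reactant end of the path at ωB97M-V/def2-TZVP//B3LYP-D3(BJ)/def2-SVP in the gas phase goes down by 6.5 kcal/mol, from 93.1 kcal/mol to 86.6 kcal/mol.

Now the two transition states. The group stands on C4. The bond to ask about next is C4-N7, the one that atom gains. Here the bond orders are of Wiberg's kind, in the IAO basis, at B3LYP-D3(BJ)/def2-SVP. For that new bond, the share of its change in bond order that C4-N7 has made at the transition state of the hydrogen member, 36%, and that at the transition state of the 1-aminoethyl member, 33%, are about the same. Taking each saddle point as a whole, the transition state is early in both members.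

Then the far end of the path, the drawn products. In the calculation, the reaction energy in electronic energy between the minima at the two ends of the path at ωB97M-V/def2-TZVP//B3LYP-D3(BJ)/def2-SVP in the gas phase for the 1-aminoethyl member, 65.4 kcal/mol, is lower than that for the hydrogen member, 68.7 kcal/mol.

One more look at the two barriers remains, from the method that supplied the geometries. The hydrogen member has a 96.8 kcal/mol barrier in electronic energy above the minimum at the reactant end of the path at B3LYP-D3(BJ)/def2-SVP in the gas phase for the hydrogen member. The 1-aminoethyl member has a 90.5 kcal/mol barrier in electronic energy above the minimum at the reactant end of the path at B3LYP-D3(BJ)/def2-SVP in the gas phase for the 1-aminoethyl member.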